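Which bonds change in the step `CN(C)[C:9](=[CH2:5])[CH2:4][S@@+:1](C)[CH2-:7]>>CN(C)[C:9]([CH2:5][CH2:7][S:1]C)=[CH2:4]`, and how high is its barrier?

The reactant `[CH2:5]=[C:9]([CH2:4][S@+:1]([CH2-:7])C)N(C)C` carries a dimethylamino group on C9, and C9 stands between two methylene carbons: C5, a terminal carbon joined to C9 by the drawn double bond, and C4, joined to C9 by a single bond. C4 is also bonded to S1, which bears a formal positive charge, a methyl group and the methylene carbon C7; C7 bears a formal negative charge and two hydrogens. S1 is drawn with a defined configuration.

The step drawn here, read from left to right, is a [2,3]-sigmatropic rearrangement of an allylic sulfonium or ammonium ylide.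

The reactant has no ring, and its reacting atoms make up an open chain that runs C5, C9, C4, S1, C7. The two ends of this chain, C5 and C7, are unbonded as drawn. In the step, C5-C7 forms and joins these two ends. In the same step C4-S1 breaks, C9-C4 rises to a double bond and C5-C9 drops to a single bond. S1-C7 is drawn as a single bond on both sides of the arrow. At the saddle point the reacting atoms S1, C7, C5, C9 and C4 form a ring of five atoms.

New in the product `[CH2:4]=[C:9]([CH2:5][CH2:7][S:1]C)N(C)C` is a link of two methylene carbons, C5 and C7, from C9 to S1. C4 is now the terminal methylene of the double bond on C9, and that carbon still bears the dimethylamino group. S1 is now neutral, has lost its stereo mark, and bears the methyl group and C7.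

Gas phase, electronic energies, barriers from the reactant at its lowest located minimum; the geometries come from B3LYP-D3(BJ)/def2-SVP. +0.8 kcal/mol: by so much this step's barrier moves from M06-2X/def2-TZVP, 5.9 kcal/mol, to ωB97M-V/def2-TZVP, 6.7 kcal/mol. Of its class 31 steps are computed alike: for them that move has a median of +1.0 kcal/mol, and eight of ten lie between +0.5 kcal/mol and +1.5 kcal/mol: this step lies inside that span. Add the class's median to a barrier at M06-2X/def2-TZVP: in eight of ten or more of these steps the sum lay within 0.5 kcal/mol of the barrier at ωB97M-V/def2-TZVP; on a next step of the class allow for as much. For this step too the sum came within the allowance: 6.9 kcal/mol, 0.2 kcal/mol from its barrier at ωB97M-V/def2-TZVP; without the median added the miss is 0.8 kcal/mol; this step is itself among the 31 steps counted.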